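Let us put the step on the board, `O=[N+]([O-])c1cccc([C:1]([CH2:6][CH2:7][CH:2]=[CH2:3])=[CH2:8])c1>>O=[N+]([O-])c1cccc([C:1](=[CH2:6])[CH2:8][CH2:3][CH:2]=[CH2:7])c1`, and name what has to change: C3-C8 forms and C7-C6 breaks. Around those two bonds, C2-C7 rises to a double bond, C6-C1 rises to a double bond, C3-C2 drops to a single bond and C1-C8 drops to a single bond. Reading along the chain of the reactant, we have C8 doubly bonded to C1, then C6 and C7, then C2, which is doubly bonded to C3. The benzene ring with its nitro group stays on C1 on both sides of the arrow. The step drawn here, read from left to right, is a Cope rearrangement. The molecules on the two sides of this step are the same, though atoms have changed places: the step is degenerate.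

At the saddle point the reacting atoms form a ring of six atoms, a boat. The saddle point and the minima on both sides are optimised at B3LYP-D3(BJ)/def2-SVP, and every other level we look at today is a single point on those geometries. Three questions go on the board. How high is this saddle point above the reactant? What reaction energy stands beside that barrier? And how far do these numbers differ from one level to the next?

Before any energy, we fix our terms: the setting, unless another is named: electronic energy, B3LYP-D3(BJ)/def2-SVP, the gas phase, with a barrier measured from the reactant at its lowest located minimum. The calculation gives a 37.2 kcal/mol barrier in electronic energy above the reactant at its lowest located minimum at B3LYP-D3(BJ)/def2-SVP in the gas phase. Beside it stands a reaction energy of 0.0 kcal/mol in electronic energy between the reactant and the product, each at its lowest located minimum at B3LYP-D3(BJ)/def2-SVP in the gas phase.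

We change the basis set next and keep everything else as it was. This single point gives a 36.7 kcal/mol barrier in electronic energy above the reactant at its lowest located minimum at B3LYP-D3(BJ)/def2-TZVP//B3LYP-D3(BJ)/def2-SVP in the gas phase. With it comes a reaction energy of 0.0 kcal/mol in electronic energy between the reactant and the product, each at its lowest located minimum at B3LYP-D3(BJ)/def2-TZVP//B3LYP-D3(BJ)/def2-SVP in the gas phase. Now we set the two barriers side by side: going from B3LYP-D3(BJ)/def2-SVP to B3LYP-D3(BJ)/def2-TZVP//B3LYP-D3(BJ)/def2-SVP, in electronic energy in the gas phase, moves the barrier, counted from the reactant at its lowest located minimum, by 0.5 kcal/mol: the two values count as about the same.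

Then we return to the basis set we started from and change the functional. Two single points remain on the board. The one we take up now yields a 39.5 kcal/mol barrier in electronic energy above the reactant at its lowest located minimum at PBE0-D3(BJ)/def2-SVP//B3LYP-D3(BJ)/def2-SVP in the gas phase. Its companion on the reaction side is a reaction energy of 0.0 kcal/mol in electronic energy between the reactant and the product, each at its lowest located minimum at PBE0-D3(BJ)/def2-SVP//B3LYP-D3(BJ)/def2-SVP in the gas phase. Against our starting value, going from B3LYP-D3(BJ)/def2-SVP to PBE0-D3(BJ)/def2-SVP//B3LYP-D3(BJ)/def2-SVP, in electronic energy in the gas phase, raises the barrier, counted from the reactant at its lowest located minimum, by 2.3 kcal/mol.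

The remaining single point yields a 44.5 kcal/mol barrier in electronic energy above the reactant at its lowest located minimum at ωB97X-D/def2-SVP//B3LYP-D3(BJ)/def2-SVP in the gas phase. For the two ends of the step we write down a reaction energy of 0.0 kcal/mol in electronic energy between the reactant and the product, each at its lowest located minimum at ωB97X-D/def2-SVP//B3LYP-D3(BJ)/def2-SVP in the gas phase. Once more we look back at our starting value: going from B3LYP-D3(BJ)/def2-SVP to ωB97X-D/def2-SVP//B3LYP-D3(BJ)/def2-SVP, in electronic energy in the gas phase, raises the barrier, counted from the reactant at its lowest located minimum, by 7.3 kcal/mol.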